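Two groups sit right on the reacting carbons of this pair, a cyano group on one and a methylsulfonyl group on the other, as the drawing shows: `C/[N+:4]([O-:6])=[CH:9]/C#N.CS(=O)(=O)[C:2]#[N:1]>>CS(=O)(=O)[C:2]1=[N:1][C@@H:9](C#N)[N:4](C)[O:6]1`.

As drawn, from left to right, this step is a 1,3-dipolar cycloaddition of a nitrone to a nitrile.

The nitrone is `C/[N+:4]([O-:6])=[CH:9]/C#N`. Its nitrogen, N4, carries a formal positive charge and a methyl group, and O6 is attached to N4 with a formal negative charge. N4 is double-bonded to C9, and C9 carries one hydrogen and the cyano group. The carbon and nitrogen of that cyano group bear no labels and stay as drawn.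

The nitrile is `CS(=O)(=O)[C:2]#[N:1]`. Its carbon, C2, is triple-bonded to N1 and joined on its other side to the sulfur of the methylsulfonyl group. That sulfur carries two oxygens and a methyl group, and all of these stay as drawn. N1 has no neighbour other than C2.

Each partner brings two reacting ends: C9 and O6 from the nitrone, N1 and C2 from the nitrile. Two bonds form in this step. C9-N1 is the new bond from the nitrone's carbon to the nitrile's nitrogen, and O6-C2 is the new bond from the nitrone's oxygen to the nitrile's carbon. C9-N4 drops to a single bond, and N1-C2, a triple bond in the nitrile, is a double bond in the product.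

That product, `CS(=O)(=O)[C:2]1=[N:1][C@@H:9](C#N)[N:4](C)[O:6]1`, holds a new ring through C2, N1, C9, N4 and O6. C2 now bears the methylsulfonyl group, O6 and its double bond to N1. C9 is now a stereocentre, drawn with one configuration, bearing hydrogen, the cyano group, N1 and N4. The formal charges on N4 and O6 are gone.

Barriers from the separated molecules, in electronic energy, in the gas phase, on geometries optimised at B3LYP-D3(BJ)/def2-SVP.

-7.0 kcal/mol: by so much this step's barrier moves from B3LYP/def2-SVP, 13.2 kcal/mol, to B3LYP-D3(BJ)/def2-SVP, 6.2 kcal/mol.

Of its class 36 steps are computed alike: for them that move has a median of -6.6 kcal/mol, and eight of ten lie between -7.4 kcal/mol and -5.7 kcal/mol: this step lies inside that span.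

Add the class's median to a barrier at B3LYP/def2-SVP: in eight of ten or more of these steps the sum lay within 0.9 kcal/mol of the barrier at B3LYP-D3(BJ)/def2-SVP; on a next step of the class allow for as much.

For this step the sum is 6.6 kcal/mol and the barrier at B3LYP-D3(BJ)/def2-SVP 6.2 kcal/mol: 0.4 kcal/mol apart, within the allowance; without the median added the miss is 7.0 kcal/mol; this step is one of the 36 steps counted.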